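At the reactant end of the path, every bond stands as drawn on the left of `Fc1c(F)c(F)c([C:8]#[N+:4][CH2-:1])c(F)c1F.CN(C)C(=O)[C:5]#[N:9]>>CN(C)C(=O)[C:5]1=[N:9][CH2:1][N:4]=[C:8]1c1c(F)c(F)c(F)c(F)c1F`. As drawn, from left to right, this step is a 1,3-dipolar cycloaddition of a nitrile ylide to a cyano group. The partner `[CH2-:1][N+:4]#[C:8]c1c(F)c(F)c(F)c(F)c1F` has a chain of three heavy atoms as its reacting part: C8, N4 and C1. C8 carries a pentafluorophenyl ring and is joined to N4 by a triple bond, N4 bears a formal positive charge, and C1 is a methylene end with a formal negative charge. The other partner, `CN(C)C(=O)[C:5]#[N:9]`, has a cyano group as its reacting part: C5 is joined to N9 by a triple bond, and C5 also carries the carbonyl carbon of a dimethylamide group. The pentafluorophenyl ring and the dimethylamide group take no part in the bond changes as drawn.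

As drawn, two bonds form: the new bond C8-C5 joins two carbons, and the new bond C1-N9 joins the methylene end to the cyano nitrogen. The chain of C8, N4 and C1 and the pair C5 and N9 are linked at both ends, so a ring closes. The product, `CN(C)C(=O)[C:5]1=[N:9][CH2:1][N:4]=[C:8]1c1c(F)c(F)c(F)c(F)c1F`, holds a five-membered ring of two nitrogens and three carbons. In that ring C1 is a methylene group between N4 and N9, C8 carries the pentafluorophenyl ring, C5 carries the dimethylamide group, and N4 and N9 are each drawn with a double bond to a carbon neighbour, N4 to C8 and N9 to C5. The formal charges on N4 and C1 are gone, and the product is drawn neutral.

Energies and bond orders along the path now come in. The setting, unless another is named: electronic energy, B3LYP-D3(BJ)/def2-SVP, the gas phase, with a barrier measured from the complex of the two partners. The bond orders are of Wiberg's kind, in the IAO basis. The atoms to look at are C8 with C5 and C1 with N9. In the calculation, 1% into the stretch of the path in which the bonds change, the electronic energy at B3LYP-D3(BJ)/def2-SVP in the gas phase stands at 7.2 kcal/mol above the complex of the two partners; C8-C5 is 2.59 Å long (bond order 0.06), C1-N9 is 2.84 Å long (0.05).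

Where does the transition state lie? The transition state lies at 39% of the stretch of the path in which the bonds change. How high is it? The optimised saddle point carries a barrier of 12.3 kcal/mol in electronic energy above the complex of the two partners at B3LYP-D3(BJ)/def2-SVP in the gas phase, set beside a barrier of 13.4 kcal/mol in electronic energy above the complex of the two partners at ωB97M-V/def2-TZVP//B3LYP-D3(BJ)/def2-SVP in the gas phase. Is this transition state early or late? Early or late is judged here by the bond orders: on average the two forming bonds have come 25% of their way at the transition state (early under 40%, late over 60%), which makes it early; the place on the way, in per cent of the stretch, is a second measure. The path has a single stage.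

Beyond the saddle point, the new bonds C8-C5 and C1-N9 are the ones to read. 74% into the stretch of the path in which the bonds change, the electronic energy at B3LYP-D3(BJ)/def2-SVP in the gas phase stands at 9.1 kcal/mol below the complex of the two partners; C8-C5 is 1.72 Å long (bond order 0.79), C1-N9 is 1.96 Å long (0.71). At 74% of that stretch the path is not yet at its end: the energy there lies 41.5 kcal/mol above the minimum at the product end of the path. The calculation gives a reaction energy of -50.6 kcal/mol in electronic energy between the minima at the two ends of the path at B3LYP-D3(BJ)/def2-SVP in the gas phase. On the same geometries the more reliable ωB97M-V/def2-TZVP gives this step a reaction energy of -57.7 kcal/mol.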